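`C1C[C:7](=[CH2:6])[C:3]1=[CH2:2].c1cc(C[CH:8]=[O:9])co1`

Six reacting atoms form the ring of the endo transition state: C2, C3, C7, C6, O9 and C8, in the step `C1C[C:7](=[CH2:6])[C:3]1=[CH2:2].c1cc(C[CH:8]=[O:9])co1>>c1cc(C[C@@H:8]2[CH2:2][C:3]3=[C:7](CC3)[CH2:6][O:9]2)co1`.

As drawn, from left to right, this step is a hetero-Diels-Alder reaction of a diene with a heterodienophile.

I read the partners off the drawing. The diene `[CH2:2]=[C:3]1CC[C:7]1=[CH2:6]` is built on a four-membered carbon ring. Its two methylene ends are C2 and C6. The partner `[O:9]=[CH:8]Cc1ccoc1` brings an aldehyde group, with C8 joined to O9 by a double bond. Now the bookkeeping. C2-C8 forms. C6-O9 forms. C3-C7 rises to a double bond. C2-C3 drops to a single bond. C7-C6 drops to a single bond. C8-O9 drops to a single bond. That settles the bonds, and I move on to the energy.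

How high is the saddle point? Counted from what? What does a change of level do to that number? What does a solvent continuum do to it?

I fix the convention now: what follows is electronic energy at ωB97M-V/def2-TZVP on geometries from B3LYP-D3(BJ)/def2-SVP in the gas phase, with each barrier counted from the separated molecules, wherever nothing else is named. For the saddle point, the calculation gives a 24.9 kcal/mol barrier at ωB97M-V/def2-TZVP//B3LYP-D3(BJ)/def2-SVP in the gas phase, in electronic energy, above the separated molecules.

The two partners also meet in a complex, a minimum at the reactant end of the path. I start the count again from that minimum. This zero yields a 30.7 kcal/mol barrier at ωB97M-V/def2-TZVP//B3LYP-D3(BJ)/def2-SVP in the gas phase, in electronic energy, above the complex of the two partners.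

How far apart do the two zeros lie? Counted from the complex of the two partners the barrier in electronic energy at B3LYP-D3(BJ)/def2-SVP in the gas phase is 8.0 kcal/mol higher than counted from the separated molecules. One caution: in a basis of this size each partner borrows the other's basis functions once the two are close, which lowers the complex and the transition state by a few kcal/mol against the separated molecules (basis-set superposition).

Next I hold the structures fixed and change the level alone. One set of structures, the saddle point and the minima on both sides as optimised at B3LYP-D3(BJ)/def2-SVP, gives a barrier in electronic energy above the separated molecules in the gas phase of 19.1 kcal/mol at B3LYP-D3(BJ)/def2-SVP, 18.3 kcal/mol at B3LYP-D3(BJ)/6-31G(d), 23.7 kcal/mol at ωB97X-D/6-311+G(d,p), 21.9 kcal/mol at ωB97X-D/def2-SVP and 24.9 kcal/mol at ωB97M-V/def2-TZVP.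

I take the shifts one at a time. First comes a change of basis set alone. Set against B3LYP-D3(BJ)/def2-SVP, B3LYP-D3(BJ)/6-31G(d)//B3LYP-D3(BJ)/def2-SVP moves the barrier, counted from the separated molecules, by 0.8 kcal/mol: the two values count as about the same; both barriers are in electronic energy in the gas phase.

Then comes a change of functional on the same basis set. Set against B3LYP-D3(BJ)/def2-SVP, ωB97X-D/def2-SVP//B3LYP-D3(BJ)/def2-SVP raises the barrier, counted from the separated molecules, by 2.8 kcal/mol; both barriers are in electronic energy in the gas phase.

Then I change both at once. Set against B3LYP-D3(BJ)/def2-SVP, ωB97X-D/6-311+G(d,p)//B3LYP-D3(BJ)/def2-SVP raises the barrier, counted from the separated molecules, by 4.6 kcal/mol; both barriers are in electronic energy in the gas phase.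

The medium is my last question. I begin with one solvent in one continuum model. At B3LYP-D3(BJ)/def2-SVP, in electronic energy, a conductor-like polarizable continuum model of toluene in place of the gas phase moves the barrier, counted from the separated molecules, by 0.7 kcal/mol: the two values count as about the same.

A second solvent comes in two models. At B3LYP-D3(BJ)/def2-SVP, in electronic energy, a conductor-like polarizable continuum model of acetonitrile in place of the gas phase raises the barrier, counted from the separated molecules, by 1.2 kcal/mol, and at B3LYP-D3(BJ)/def2-SVP, in electronic energy, the SMD (solvation model based on density) continuum model of acetonitrile in place of the gas phase raises the barrier, counted from the separated molecules, by 1.1 kcal/mol.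

Now I go to where the step leads, the product end of the path.

The step shows a -13.9 kcal/mol reaction energy at B3LYP-D3(BJ)/def2-SVP in the gas phase, in electronic energy, between the minima at the two ends of the path.

It also shows a -17.0 kcal/mol reaction energy at ωB97M-V/def2-TZVP//B3LYP-D3(BJ)/def2-SVP in the gas phase, in electronic energy, between the minima at the two ends of the path.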